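Two groups sit right at the reacting atoms in `COC(=O)[N:4]=[N+:1]=[N-:3].Brc1ccc([C:7]#[CH:6])cc1>>COC(=O)[n:4]1[n:1][n:3][cH:6][c:7]1-c1ccc(Br)cc1`: the ester group on N4 and the bromophenyl ring on C7, while C6 carries a hydrogen. N4-C7 and N3-C6 are the new bonds. The drawn product is a five-membered ring holding three nitrogens, with the ester group and the bromophenyl ring on neighbouring ring atoms.

As drawn, from left to right, this step is a 1,3-dipolar cycloaddition of an azide to an alkyne.

The forecaster reasoned that the ester group would pull electron density out of the azide and make it a better partner for the alkyne. This orientation was expected to be harder than the other one, since the ester and the aryl group would end up side by side and the orbital pairing would be less natural, though that last premise is probably mistaken, as the frontier orbitals of an electron-poor azide and an aryl alkyne tend to favour joining N3 to C6. The forecaster concluded that the barrier would reflect the help of the ester against the penalty of this orientation. On the reaction energy, the forecaster reasoned that weak pi bonds would give way to two strong new bonds and a stable ring, and that the aryl group and the ester would change this by small corrections.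

For the figures that come next, unless something else is named, barriers are counted from the separated molecules and given in electronic energy, in the gas phase, at ωB97M-V/def2-TZVP//B3LYP-D3(BJ)/def2-SVP. The calculation arrives at a 20.9 kcal/mol barrier at ωB97M-V/def2-TZVP//B3LYP-D3(BJ)/def2-SVP in the gas phase, in electronic energy, above the separated molecules. The blind forecast of 24.0 kcal/mol for the barrier in electronic energy above the separated molecules at ωB97M-V/def2-TZVP//B3LYP-D3(BJ)/def2-SVP in the gas phase proved 3.1 kcal/mol too high.

That is the bare electronic count, and a chemist can ask what the other kinds of energy make of the same saddle point. Zero-point energy comes in with a 21.1 kcal/mol barrier at ωB97M-V/def2-TZVP//B3LYP-D3(BJ)/def2-SVP in the gas phase, in electronic energy with zero-point energy, above the separated molecules. Enthalpy gives a 21.0 kcal/mol barrier at ωB97M-V/def2-TZVP//B3LYP-D3(BJ)/def2-SVP in the gas phase, in enthalpy, above the separated molecules. The free energy count stands at a 32.1 kcal/mol barrier at ωB97M-V/def2-TZVP//B3LYP-D3(BJ)/def2-SVP in the gas phase, in free energy (harmonic, 1 atm), above the separated molecules.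

The treatment of low modes after Grimme gives each vibration an entropy between that of a harmonic oscillator and that of a free rotor, nearer the rotor the softer the vibration, while zero-point energy and enthalpy stay harmonic. With that treatment the calculation shows a 34.1 kcal/mol barrier at ωB97M-V/def2-TZVP//B3LYP-D3(BJ)/def2-SVP in the gas phase, in free energy (low modes after Grimme, 1 atm), above the separated molecules. The change of standard state gives a 30.2 kcal/mol barrier at ωB97M-V/def2-TZVP//B3LYP-D3(BJ)/def2-SVP in the gas phase, in free energy (harmonic, 1 M), above the separated molecules. The low-mode version of that count stands at a 32.2 kcal/mol barrier at ωB97M-V/def2-TZVP//B3LYP-D3(BJ)/def2-SVP in the gas phase, in free energy (low modes after Grimme, 1 M), above the separated molecules.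

Where does the count begin? A second starting point gives a 27.3 kcal/mol barrier at ωB97M-V/def2-TZVP//B3LYP-D3(BJ)/def2-SVP in the gas phase, in electronic energy, above the complex of the two partners. Free energy from the same complex comes to a 27.8 kcal/mol barrier at ωB97M-V/def2-TZVP//B3LYP-D3(BJ)/def2-SVP in the gas phase, in free energy (harmonic, 1 M), above the complex of the two partners.

Then there is where the step leads. The path shows a -55.4 kcal/mol reaction energy at ωB97M-V/def2-TZVP//B3LYP-D3(BJ)/def2-SVP in the gas phase, in electronic energy, between the minima at the two ends of the path. The same ends show a -54.1 kcal/mol reaction energy at B3LYP-D3(BJ)/def2-SVP in the gas phase, in electronic energy, between the minima at the two ends of the path. The separated sides show a -63.1 kcal/mol reaction energy at ωB97M-V/def2-TZVP//B3LYP-D3(BJ)/def2-SVP in the gas phase, in electronic energy, between the separate, relaxed molecules of the two sides. The blind forecast of -58.0 kcal/mol for the reaction energy in electronic energy between the separate, relaxed molecules of the two sides at ωB97M-V/def2-TZVP//B3LYP-D3(BJ)/def2-SVP in the gas phase proved 5.1 kcal/mol too high.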